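Start with the bonds: in `[CH:5]#[N+:7][S-:4].FC(F)(F)[C:3]#[N:2]>>FC(F)(F)[c:3]1[s:4][n:7][cH:5][n:2]1`, what has to be made between C5 and N2 and between S4 and C3, and what has to give way at C5-N7 and N2-C3? As drawn, from left to right, this step is a 1,3-dipolar cycloaddition of a nitrile sulfide to a cyano group.

On the left you have two molecules. The first, `[CH:5]#[N+:7][S-:4]`, is the nitrile sulfide: C5 carries one hydrogen and a triple bond to N7, N7 bears the formal plus charge, and S4 bears the formal minus charge. The second, `[N:2]#[C:3]C(F)(F)F`, carries the cyano group, with its triple bond between C3 and N2, and the trifluoromethyl group stands on C3. On the right you have one molecule, `FC(F)(F)[c:3]1[n:2][cH:5][n:7][s:4]1`, a neutral five-membered ring. What is new there? C5-N2 forms, and S4-C3 forms. What is gone? Draw the ring with alternating bonds, and you see that both triple bonds are lost: C5-N7 drops to a double bond, and N2-C3 drops to a double bond. The formal charges on N7 and S4 are gone as well.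

Energies, geometries and harmonic frequencies alike come from B3LYP-D3(BJ)/def2-SVP, gas phase; the two reaction energies told here are taken between the separate, relaxed molecules of the two sides, as the product side's energy less the reactant side's; the class is one in which two molecules become one. For this step the calculation gives a reaction energy of -61.6 kcal/mol in electronic energy and of -56.7 kcal/mol with zero-point energy: its correction is +4.9 kcal/mol. Every vibration keeps some energy even at absolute zero, its zero-point energy; where two molecules join, part of their translation and rotation turns into new vibrations, which add to the product side's zero-point energy. Across all classes, over 22,029 computed steps in which two molecules become one (none larger than 28 non-hydrogen atoms), +4.5 kcal/mol is the median correction, and from +3.4 kcal/mol to +5.6 kcal/mol lie four in five; for a similar step of a class not counted here: add 4.5 kcal/mol to its electronic reaction energy; margin 1.1 kcal/mol. That margin comes from the classes counted, most of them cycloadditions, and holds less often outside them. Narrowed to this class (61 counted steps) the median correction is +3.7 kcal/mol and four in five fall between +3.4 kcal/mol and +4.9 kcal/mol; the step told here stands at the upper end of that range. To estimate the reaction energy with zero-point energy of a further step of this class, add 3.7 kcal/mol to its electronic reaction energy and allow 1.2 kcal/mol (how far that range reaches from its median); both margins are on the correction between the two kinds of energy, neither on the level's own error. On this step, by the count of molecules alone, -61.6 kcal/mol plus 4.5 kcal/mol gives -57.1 kcal/mol, 0.4 kcal/mol from the computed -56.7 kcal/mol: inside the count's margin of 1.1 kcal/mol. By the class's median, -61.6 kcal/mol plus 3.7 kcal/mol, the estimate for this step is -57.9 kcal/mol: a gap of 1.2 kcal/mol to the computed -56.7 kcal/mol, inside the class's margin of 1.2 kcal/mol; of the two the rule by the count of molecules lands nearer.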